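How high is the barrier for this step? We turn to the board, where the step stands: `[Pd+:1]<-1(<-[CH:4](C#N)=[CH2:6]1)(<-[P:5](C)(C)C)(<-[P:2](C)(C)C)[c:3]1cc2n(C3CC3)cc(C(=O)O)c(c2cc1N1CCNCC1)=O>>[Pd+:1]<-12(<-[P:2](C)(C)C)(<-[c:3]3([CH2:6][C@@H:4]2C#N)c(cc2c(=O)c(cn(c2[cH]31)C1CC1)C(O)=O)N1CCNCC1)<-[P:5](C)(C)C`. The step is the shift of an aryl carbon from cationic palladium to a bound alkene. An arrow shows a ligand atom that lends electrons to the metal, and neighbouring carbons with arrows are held side-on as one unit. Both geometries and energies were produced by OrbMol v2, which is a neural network potential. What sits on the metal? The ligands of Pd1 at the start include two trimethylphosphine ligands. We also read the alkene C4-C6 on Pd1, with a nitrile group on C4, and the aryl carbon C3. C3 belongs to a fused ring system carrying a carboxylic acid, a ketone, a cyclopropyl group on the ring nitrogen and, on the ring carbon next to C3, a piperazine ring. As drawn, C3-C6 forms, Pd1-C6 breaks and Pd1-C3 loosens. At the start C3 stands across Pd1 from P5, at the end C4 from P2, and no rearranged form was examined. At the start the alkene already lies in the plane of the other ligands, and the cost of turning it from an upright form is not counted.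

The forecaster saw the structures, the type of step, the method and a remark on the start, but no number. The forecaster took the metal for a cationic centre carrying small, strongly donating phosphines, with the alkene already beside the aryl carbon and ready to receive it. It reasoned that the nitrile made the alkene a poor donor but a good acceptor, leaving C6 electrophilic and placing the metal on C4, and it looked for a moderate barrier, lower than for a simple olefin. It then allowed for the piperazine ring, which added crowding even as its donation made the aryl a better migrating group, and for a tight cyclic saddle with the phosphine still bound. Trading a carbon-carbon pi bond for a sigma bond counted in favour of the product, but the vacant site was only partly refilled by contact with the aryl ring, a weaker partner than a true ligand, and it settled on moderate exothermicity. It pictured the saddle as fairly early to central, with the Pd1-C3 contact stretched only a little.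

Now we write the calculation beside that forecast. OrbMol v2 was fitted to ωB97M-V/def2-TZVPD, and a small network trained at this level on similar steps corrected the electronic energies. The complex is a cation with one charge, taken without a counterion. Energies are gas-phase electronic energy, measured from the first minimum. We find a 4.8 kcal/mol barrier. The path started from one initial conformer. On the board we note that the forecast of 14.0 kcal/mol for the barrier proved 9.2 kcal/mol too high. The second minimum sits 30.4 kcal/mol below the first. On end minus start the forecaster gave -12.0 kcal/mol, which is 18.4 kcal/mol too high.

Now the bond lengths. C3-C6 comes to 2.08 Å at the transition state, against 2.61 Å in the first minimum and 1.52 Å in the second minimum. The guess for C3-C6 at the saddle point, 2.05 Å, was 0.03 Å too short. Pd1-C3 is 2.06 Å in the first minimum and 2.15 Å in the transition state. On Pd1-C3 in the transition structure the forecaster named 2.13 Å, which is 0.02 Å too short. At the saddle point Pd1-C6 stands at 2.38 Å; it is 2.41 Å in the first minimum and 2.77 Å in the second minimum. Pd1-C4 is 2.16 Å in the transition state and 2.09 Å in the second minimum. C4-C6 comes to 1.42 Å in the transition state, against 1.36 Å in the first minimum and 1.54 Å in the second minimum. Pd1-P5 is 2.43 Å in the first minimum, 2.34 Å in the transition state and 2.27 Å in the second minimum. Pd1-P2 stands at 2.34 Å at the saddle, against 2.30 Å in the first minimum and 2.41 Å in the second minimum. The ring that moved stays on Pd1 at the end, side-on through C3 and its neighbour. The earlier and later steps of the cycle were not calculated.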